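The methanesulfonyl group of `CS(=O)(=O)[N:9]=[N+:1]=[N-:4]` sits on N9, at one end of a chain of three nitrogens. N1 stands in the middle of that chain, and N4 at its other end carries no substituent. The tert-butyl group of `CC(C)(C)[C:3]#[CH:6]` sits on C3, one end of the triple bond, and C6 at the other end carries a hydrogen. Each molecule thus offers one end with a group and one end without, and the two can meet in two ways.

One way is the substituted carbon at substituted nitrogen path, drawn as `CS(=O)(=O)[N:9]=[N+:1]=[N-:4].CC(C)(C)[C:3]#[CH:6]>>CC(C)(C)[c:3]1[n:9](S(C)(=O)=O)[n:1][n:4][cH:6]1`. Its new bonds are N9-C3 and N4-C6, and its product is `CC(C)(C)[c:3]1[cH:6][n:4][n:1][n:9]1S(C)(=O)=O`, a ring of five atoms in which the two groups stand on the neighbouring atoms C3 and N9. The rival way is the substituted carbon at terminal nitrogen path, drawn as `CS(=O)(=O)[N:9]=[N+:1]=[N-:4].CC(C)(C)[C:3]#[CH:6]>>CC(C)(C)[c:3]1[n:4][n:1][n:9](S(C)(=O)=O)[cH:6]1`. Its new bonds are N9-C6 and N4-C3, and its product is `CC(C)(C)[c:3]1[cH:6][n:9](S(C)(=O)=O)[n:1][n:4]1`, again a ring of five atoms, with C6 lying between N9 and C3.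

The forecaster reasoned that the sulfonyl group would pull density out of the azide chain and lower its accepting orbital. It mistakenly thought that this accepting orbital would be concentrated on N9, whereas in an azide that orbital is larger on the terminal nitrogen, here N4. It reasoned that the tert-butyl group would push the larger lobe of the filled alkyne orbital towards C6. On the mistaken premise about N9, the best orbital match should then join C6 to N9 and C3 to N4. The forecaster expected that the two large groups would stand side by side if C3 approached N9. Nothing of the kind would happen on the rival path. The forecaster argued that the two effects would reinforce each other. The forecaster expected that the substituted carbon at terminal nitrogen path would have the lower barrier by a clear margin.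

Unless the sentence names something else, read every energy as electronic energy at ωB97M-V/def2-TZVP on geometries from B3LYP-D3(BJ)/def2-SVP in the gas phase and every barrier as measured from the separated molecules. On the order of the two barriers, the blind forecast that the substituted carbon at terminal nitrogen path would have the lower barrier does not hold: the barrier in electronic energy above the separated molecules at ωB97M-V/def2-TZVP//B3LYP-D3(BJ)/def2-SVP in the gas phase on the substituted carbon at terminal nitrogen path, 19.7 kcal/mol, is higher than that on the substituted carbon at substituted nitrogen path, 17.8 kcal/mol. The blind forecast of 3.0 kcal/mol for the gap by which the substituted carbon at terminal nitrogen path would lie below the other, both barriers taken in electronic energy above the separated molecules at ωB97M-V/def2-TZVP//B3LYP-D3(BJ)/def2-SVP in the gas phase, came out 4.9 kcal/mol too large.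

What do the two saddle points look like? Each can be described through its two forming contacts and through the bond orders of those contacts. By bond order is meant the Wiberg bond order in the IAO basis, at B3LYP-D3(BJ)/def2-SVP. The reacting atoms of the substituted carbon at substituted nitrogen path form a ring of five atoms, and the optimised structure has 2.39 Å for N9-C3 and 2.04 Å for N4-C6 at the transition state of the substituted carbon at substituted nitrogen path. How far have these contacts come? Here, N9-C3 has made 16% of its change in bond order, and N4-C6 has made 27% of its change in bond order.

The same two questions can now be put to the rival path. Its optimised saddle point has 2.19 Å for N9-C6 and 2.22 Å for N4-C3 at the transition state of the substituted carbon at terminal nitrogen path. In bond order, N9-C6 has made 22% of its change in bond order, and N4-C3 has made 22% of its change in bond order. At the transition state of the substituted carbon at terminal nitrogen path, N9-C6 and N4-C3 are about equally far along. Setting the pair side by side along the reaction coordinate, the transition state is early in both paths.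

With both saddle points described, the comparison of the two paths comes next. The substituted carbon at substituted nitrogen path is favoured over the substituted carbon at terminal nitrogen path, of the paths computed. In numbers, the barrier in electronic energy above the separated molecules at ωB97M-V/def2-TZVP//B3LYP-D3(BJ)/def2-SVP in the gas phase of the substituted carbon at terminal nitrogen path lies 1.9 kcal/mol above that of the substituted carbon at substituted nitrogen path.

What of the far end of each path, where the two rings stand complete? At the product end, the reaction energy in electronic energy between the separate, relaxed molecules of the two sides at ωB97M-V/def2-TZVP//B3LYP-D3(BJ)/def2-SVP in the gas phase on the substituted carbon at terminal nitrogen path, -67.1 kcal/mol, is lower than that on the substituted carbon at substituted nitrogen path, -63.7 kcal/mol. One further comparison stays on the same optimised structures and changes the method of scoring them. Here, the barrier in electronic energy above the separated molecules at B3LYP-D3(BJ)/def2-SVP in the gas phase on the substituted carbon at substituted nitrogen path, 9.8 kcal/mol, is lower than that on the substituted carbon at terminal nitrogen path, 13.6 kcal/mol.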